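The reactant `C/[CH:3]=[C:8](/C)[N:7]=[C:4](N)N` is a chain of four reacting atoms, C3, C8, N7 and C4, drawn with two double bonds that alternate along it. C3 bears a methyl group and a hydrogen atom. C8 bears a second methyl group and is joined to N7. C4, the other terminus, carries two amino groups. In the product `C[CH:3]1[C:4](N)(N)[N:7]=[C:8]1C` the two termini are joined, so a ring of four atoms closes. The bond C4-C3 forms. The bond C8-C3 drops to a single bond, C8-N7 rises to a double bond, and C4-N7 drops to a single bond. Both amino groups remain on C4, which has four single bonds in the product, and both methyl groups remain where they were.

From these structures the forecaster reasoned that the step is a thermal ring closure of a conjugated chain of four atoms. It reasoned that a single concerted motion without an intermediate plateau would carry the chain into the ring, so the path should run in one stage. The forecaster argued that closing the ring would cost C4 its delocalization with the two amino groups. It thought that this loss and the small ring with its internal double bond would place the product above the reactant in energy. On such a climb the forecaster expected a high barrier. The forecaster inferred that the transition state of an energy-consuming step should resemble the product, so that it would lie late.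

Following the path requires two conventions. For the energies, what follows is electronic energy at B3LYP-D3(BJ)/def2-SVP in the gas phase wherever nothing else is named, with each barrier counted from the minimum at the reactant end of the path. For the bonds, the bond orders are of Wiberg's kind, in the IAO basis.

The thing to watch throughout is the separation of the two termini, C3 and C4. At the reactant end of the stretch the calculation places them as follows: 2% into the stretch of the path in which the bonds change, the electronic energy at B3LYP-D3(BJ)/def2-SVP in the gas phase stands at 36.5 kcal/mol above the minimum at the reactant end of the path; C4-C3 is 2.52 Å long (bond order 0.08). The next question is where the top of the profile lies. According to the calculation, the transition state comes at 47% of the stretch of the path in which the bonds change. On its position: the blind forecast that the transition state would be late does not hold: judged by how far the bond changes have come, the transition state is central. The new bond itself can be located on the same scale, and the calculation finds that C4-C3 reaches half of its change at 50% of the stretch of the path in which the bonds change.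

How high is the top? The calculation gives a barrier of 50.5 kcal/mol in electronic energy above the minimum at the reactant end of the path at B3LYP-D3(BJ)/def2-SVP in the gas phase. A single-point energy on the same geometries gives a barrier of 50.2 kcal/mol in electronic energy above the minimum at the reactant end of the path at ωB97M-V/def2-TZVP//B3LYP-D3(BJ)/def2-SVP in the gas phase. On the height: the blind forecast of 39.0 kcal/mol for the barrier in electronic energy above the minimum at the reactant end of the path at B3LYP-D3(BJ)/def2-SVP in the gas phase came out 11.5 kcal/mol too low.

Beyond the top, the same pair of atoms is again the place to look, now at the product end of the stretch, where 98% into the stretch of the path in which the bonds change, the electronic energy at B3LYP-D3(BJ)/def2-SVP in the gas phase stands at 32.2 kcal/mol above the minimum at the reactant end of the path; C4-C3 is 1.70 Å long (bond order 0.86). On the shape of the path: the blind forecast that the path would run in one stage holds: the path has a single stage.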